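Bonds to make, read off `C/[N+:3]([CH2-:4])=[CH:1]\[C:9](C)=O.C[C:5]#[C:7]Br>>C[N:3]1[CH2:4][C:7](Br)=[C:5](C)[C@H:1]1[C:9](C)=O`: C1-C5 and C4-C7. As drawn, from left to right, this step is a 1,3-dipolar cycloaddition of an azomethine ylide to an alkyne.

The left-hand molecule is the ylide, and its reacting part is an open chain of three atoms: C4, N3 and C1. C4 is a methylene end with two hydrogens and the formal negative charge. N3 carries the formal positive charge and a methyl group, and it is joined to C4 by a single bond and to C1 by a double bond. C1 has one hydrogen and an acetyl group, attached through the carbonyl carbon C9, which also holds the ketone oxygen and a methyl group.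

The right-hand molecule is an alkyne with two different ends: C5 bears a methyl group, C7 bears bromine, and C5-C7 is drawn as a triple bond. The pairing as drawn joins C1, the carbon with the acetyl group, to the methyl-bearing C5, and the methylene carbon C4 to the bromine-bearing C7.

Nothing breaks outright: every pair of atoms joined in the reactants stays joined. C5-C7 goes from a triple to a double bond, and the carbon-nitrogen double bond at C1 becomes a single bond.

The product has a new five-membered ring of N3, C4, C7, C5 and C1, with its one double bond between C5 and C7. Both formal charges are gone, N3 is a neutral amine nitrogen that keeps its methyl group, C4 is a ring methylene, C7 keeps bromine and C5 its methyl group, and C1 is a stereocentre bearing hydrogen and the acetyl group.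

Geometries from B3LYP-D3(BJ)/def2-SVP; on them electronic energies in the gas phase, barriers from the complex of the two partners. The two molecules first bind to a complex that lies 8.0 kcal/mol below them at B3LYP-D3(BJ)/def2-SVP; from the separated molecules the saddle point stands at 1.3 kcal/mol: the barriers here count from the complex, where the climb starts. The depth of the complex is no sharp number here: in a double-zeta basis close partners borrow each other's basis functions, and that lowers both the complex and the transition state by a few kcal/mol against the separated molecules. 9.3 kcal/mol at B3LYP-D3(BJ)/def2-SVP, 10.1 kcal/mol at B3LYP-D3(BJ)/def2-TZVP: this step's barrier moves by +0.8 kcal/mol between the two. In its class, 137 steps computed alike, the same change comes to +0.9 kcal/mol in the median and to between +0.2 kcal/mol and +1.4 kcal/mol in eight of ten: this step lies inside that span. A next step of this class computed alike: its barrier at B3LYP-D3(BJ)/def2-SVP plus the class's median, give or take 0.7 kcal/mol, is what to expect at B3LYP-D3(BJ)/def2-TZVP: it held in eight of ten or more of these steps. For this step too the sum came within the allowance: 10.2 kcal/mol, 0.1 kcal/mol from its barrier at B3LYP-D3(BJ)/def2-TZVP; without the median added the miss is 0.8 kcal/mol; this step is one of the 137 steps counted.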